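`C[C:8]1(C)[O:1][CH:5]=[C:7]1c1cccc(C#N)c1`

Two methyl groups stand on C8 and a phenyl ring with a cyano group in the meta position stands on C7 in the reaction drawn as `C[C:8]1(C)[O:1][CH:5]=[C:7]1c1cccc(C#N)c1>>C[C:8](C)=[C:7](c1cccc(C#N)c1)[CH:5]=[O:1]`. As drawn, from left to right, this step is a four-electron ring opening of a 2H-oxete. The reactant is a four-membered ring of O1, C5, C7 and C8 with a double bond between C5 and C7. C5 carries one hydrogen and is bonded to O1, while C8, a saturated carbon, is bonded to both O1 and C7. The product is an open-chain aldehyde with C5 as its carbonyl carbon and O1 as its carbonyl oxygen. Its reacting atoms stand in the chain C8, C7, C5, O1, with O1 at the terminus, and its one remaining ring is the phenyl ring. O1-C8 breaks. O1-C5 rises to a double bond, C7-C8 rises to a double bond, and C5-C7 drops to a single bond. The zero of every barrier is the reactant at its lowest located minimum; barriers are told in electronic energy, at B3LYP-D3(BJ)/def2-SVP; nothing was optimised in a solvent model: the gas-phase geometries are kept, and the energy in such a model is computed on them as they are. From the gas phase to a conductor-like polarizable continuum model of acetonitrile this step's barrier goes from 24.0 kcal/mol to 22.0 kcal/mol, and the shift is -2.0 kcal/mol. Across the 318 steps counted in this class, the median shift of the barrier is -1.7 kcal/mol; eight of ten lie between -2.4 kcal/mol and -0.8 kcal/mol; this step is one of the counted; it lies within that span. Turning to a further step of this class, the class's rule gives that step's barrier in the conductor-like model of acetonitrile as the one in the gas phase less 1.7 kcal/mol, the margin being 0.9 kcal/mol (so far does the span reach from its median); the margin tells how well the one medium's barrier can stand in for the other's, nothing on the continuum model's accuracy; at 0.9 kcal/mol the margin is over half of the median's 1.7 kcal/mol: the rule says which way the barrier shifts rather than how far. Carried out on this step, the rule gives 24.0 kcal/mol less 1.7 kcal/mol, that is 22.3 kcal/mol; computed in the conductor-like model of acetonitrile, the barrier is 22.0 kcal/mol; the gap, 0.3 kcal/mol, lies inside the margin; the barrier in the gas phase, left as it is, lies 2.0 kcal/mol from the value computed in the conductor-like model of acetonitrile.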